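From the structures in `C1CCC([C:10]([CH:5]=[C:9]=[O:1])=[O:8])C1.C[C:3]#[CH:4]>>C[c:3]1[c:9](=[O:1])[cH:5][c:10](C2CCCC2)[o:8][cH:4]1` one would expect O8, C10, C5 and C9 to act as a four-atom unit and the alkyne carbons C3 and C4 to supply the two-atom unit. The step drawn here, read from left to right, is a [4+2] cycloaddition of an alpha-oxoketene with an alkyne to a 4H-pyran-4-one. Partner A is `[O:1]=[C:9]=[CH:5][C:10](=[O:8])C1CCCC1`, which bears O1, C5, O8, C9 and C10, and partner B is `[CH:4]#[C:3]C`, which bears C3 and C4. Partner A carries the cyclopentyl ring on C10, which also bears O8 and is joined through C5 to C9, and C9 is double-bonded to O1. Partner B carries its methyl group on C3 and a hydrogen on C4. Two bonds form, O8-C4 and C9-C3. The drawn product holds a six-membered ring.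

The forecaster reasoned that C9 would be the most electrophilic site of partner A. The forecaster argued that C3 would best support the partial positive charge as the alkyne attacked C9, which is mistaken for this step, since attack through C3 leaves that charge on C4. A concerted but clearly asynchronous transition state was therefore expected. The C9-C3 bond should be well advanced there, and the O8-C4 contact should still be long because the oxygen would be a weak nucleophile toward an alkyne carbon. An alkyne with no activating group should be a poorer partner than an alkene. The forecaster assumed that the electrophilicity of C9 would hold the barrier down against that handicap. The ring closure was expected to be strongly downhill, and that should keep the transition state from lying late. The forecaster concluded that the transition state would be central, with one bond advanced and the other barely begun.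

In the calculation, the path runs in one stage. The saddle point carries a single imaginary frequency of 423i cm-1. Of the stretching of the two forming bonds in the imaginary mode, C9-C3 makes up 75%, and of the stretching of the two forming bonds in the imaginary mode, O8-C4 makes up 25%. Two lengths frame the geometry of the ring closure: the optimised product has a C9-C3 distance of 1.48 Å at the product end of the path and an O8-C4 distance of 1.35 Å. The optimised saddle point has a C9-C3 distance of 2.14 Å at the transition state. The forecast of 2.10 Å for C9-C3 came out 0.04 Å too short, which counts as a hit. The oxygen side of the ring comes in with an O8-C4 distance of 2.19 Å. On this contact, the forecast of 2.65 Å for O8-C4 came out 0.46 Å too long.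

Lengths give one view of the structure, and electron counts give another. By bond order is meant the Wiberg bond order in the IAO basis, by charge the IAO charge, at B3LYP-D3(BJ)/def2-SVP. Partner A shows a C10-C5 bond order of 1.20 at the transition state, an O8-C10 bond order of 1.62 and a C5-C9 bond order of 1.46. Its ketene end has an O1-C9 bond order of 1.93, and partner B has a C4-C3 bond order of 2.47. Between the two partners, partner B has given up 0.15 e of charge at the transition state, and partner A has taken up 0.15 e of charge at the transition state. On the alkyne carbon that bears the hydrogen, the calculation places -0.25 e on C4 at the reactant end of the path and -0.07 e on C4 at the transition state. For the two new bonds, the bond order of C9-C3 at the transition state, 0.31, is larger than that of O8-C4, 0.20. C9-C3 stands at 30% of its change in bond order at the transition state, and O8-C4 stands at 17% of its change in bond order. On average the two forming bonds stand at 23% of their change in bond order, alongside a synchronicity of 0.73 at the transition state. The blind forecast that the transition state would be central does not hold: this is an early transition state.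

Turning to energies, the level is ωB97M-V/def2-TZVP//B3LYP-D3(BJ)/def2-SVP in the gas phase and the energies are given in electronic energy, unless something else is named; a barrier is counted from the complex of the two partners. The whole step comes out with a reaction energy of -53.3 kcal/mol in electronic energy between the minima at the two ends of the path at ωB97M-V/def2-TZVP//B3LYP-D3(BJ)/def2-SVP in the gas phase. The cost of the saddle-point geometry can be split by partner, which opens with an electronic distortion energy of partner A of 19.3 kcal/mol at B3LYP-D3(BJ)/def2-SVP in the gas phase. Beside it stands an electronic distortion energy of partner B of 11.6 kcal/mol at B3LYP-D3(BJ)/def2-SVP in the gas phase. Against these two costs stands an electronic interaction energy of -12.8 kcal/mol between the two distorted partners at the transition state at B3LYP-D3(BJ)/def2-SVP in the gas phase. The 19.3 kcal/mol of electronic energy to distort partner A, the 11.6 kcal/mol of electronic energy to distort partner B and the electronic interaction energy of -12.8 kcal/mol between them add up to the barrier of 18.1 kcal/mol in electronic energy above the separated molecules at B3LYP-D3(BJ)/def2-SVP in the gas phase. The height of the step itself appears as a 28.5 kcal/mol barrier in electronic energy above the complex of the two partners at ωB97M-V/def2-TZVP//B3LYP-D3(BJ)/def2-SVP in the gas phase. The blind forecast of 24.0 kcal/mol for the barrier in electronic energy above the complex of the two partners at ωB97M-V/def2-TZVP//B3LYP-D3(BJ)/def2-SVP in the gas phase came out 4.5 kcal/mol too low.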